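Which groups sit on or next to the reacting atoms of `Br[C:3]([CH:4]=[CH2:5])=[CH2:8].CC(C)(C)OC[CH:1]=[O:2]>>CC(C)(C)OC[C@@H:1]1[CH2:5][CH:4]=[C:3](Br)[CH2:8][O:2]1`? C8 is a methylene end beside C3, which carries the bromine. C5 is the other methylene end, beside C4, which carries one hydrogen. C1 is the aldehyde carbon and carries the tert-butoxymethyl group, and O2 is its carbonyl oxygen. The drawn product demands two new bonds, C5-C1 and C8-O2, so a six-membered ring closes. C5-C4 drops to a single bond, C3-C8 drops to a single bond, C1-O2 drops to a single bond and C4-C3 rises to a double bond. The step drawn here, read from left to right, is a hetero-Diels-Alder reaction of a diene with a heterodienophile.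

How hard should this be? The forecaster reasoned that the carbon-oxygen double bond would be a poor partner because it was strong and polarized. The forecaster expected the alkoxymethyl group to raise the barrier slightly. The forecaster judged that the bromine would do little to lower it. The forecaster concluded that the barrier would be that of a generic unactivated carbonyl partner. The forecaster reasoned that trading the carbonyl pi bond and one diene pi bond for two sigma bonds would release energy. It also reasoned that the new carbon-oxygen single bond would not fully compensate for the strong carbonyl pi bond.

What exactly is being asked for? Terms first: the level is ωB97M-V/def2-TZVP//B3LYP-D3(BJ)/def2-SVP in the gas phase, the energies are given in electronic energy and a barrier is counted from the separated molecules, unless something else is named. The calculation arrives at a barrier that comes to 23.1 kcal/mol in electronic energy above the separated molecules at ωB97M-V/def2-TZVP//B3LYP-D3(BJ)/def2-SVP in the gas phase. The blind forecast of 29.0 kcal/mol for the barrier in electronic energy above the separated molecules at ωB97M-V/def2-TZVP//B3LYP-D3(BJ)/def2-SVP in the gas phase was 5.9 kcal/mol too high.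

Is the bare electronic energy the whole story? Zero-point energy is the energy that vibrations keep even at absolute zero. Counting it leaves a barrier that comes to 25.3 kcal/mol in electronic energy with zero-point energy above the separated molecules at ωB97M-V/def2-TZVP//B3LYP-D3(BJ)/def2-SVP in the gas phase. Enthalpy is the next question, and the answer is a barrier that comes to 24.4 kcal/mol in enthalpy above the separated molecules at ωB97M-V/def2-TZVP//B3LYP-D3(BJ)/def2-SVP in the gas phase. What about free energy? Here the saddle point stands at a barrier that comes to 38.9 kcal/mol in free energy (harmonic, 1 atm) above the separated molecules at ωB97M-V/def2-TZVP//B3LYP-D3(BJ)/def2-SVP in the gas phase. Does the treatment of low modes matter? The calculation then has a barrier that comes to 39.7 kcal/mol in free energy (low modes after Grimme, 1 atm) above the separated molecules at ωB97M-V/def2-TZVP//B3LYP-D3(BJ)/def2-SVP in the gas phase. The standard state is still open. One answer is a barrier that comes to 37.0 kcal/mol in free energy (harmonic, 1 M) above the separated molecules at ωB97M-V/def2-TZVP//B3LYP-D3(BJ)/def2-SVP in the gas phase. Its companion is a barrier that comes to 37.8 kcal/mol in free energy (low modes after Grimme, 1 M) above the separated molecules at ωB97M-V/def2-TZVP//B3LYP-D3(BJ)/def2-SVP in the gas phase.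

How much hangs on the method? The structures can stay fixed while the method changes. Keeping the structures of the saddle point and of the minima on both sides as B3LYP-D3(BJ)/def2-SVP gave them, the barrier in electronic energy above the separated molecules in the gas phase is 17.2 kcal/mol at B3LYP-D3(BJ)/def2-SVP, 21.6 kcal/mol at B3LYP-D3(BJ)/def2-TZVP, 23.3 kcal/mol at M06-2X/def2-TZVP and 23.1 kcal/mol at ωB97M-V/def2-TZVP. With B3LYP-D3(BJ)/def2-SVP as the reference, B3LYP-D3(BJ)/def2-TZVP//B3LYP-D3(BJ)/def2-SVP gives a barrier, counted from the separated molecules, that is 4.4 kcal/mol higher, in electronic energy in the gas phase. With B3LYP-D3(BJ)/def2-SVP as the reference, M06-2X/def2-TZVP//B3LYP-D3(BJ)/def2-SVP gives a barrier, counted from the separated molecules, that is 6.1 kcal/mol higher, in electronic energy in the gas phase.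

Where does the step lead? The path has a reaction energy that comes to -25.4 kcal/mol in electronic energy between the minima at the two ends of the path at ωB97M-V/def2-TZVP//B3LYP-D3(BJ)/def2-SVP in the gas phase. The geometry's own method gives a reaction energy that comes to -24.0 kcal/mol in electronic energy between the minima at the two ends of the path at B3LYP-D3(BJ)/def2-SVP in the gas phase. The separated species give a reaction energy that comes to -30.4 kcal/mol in electronic energy between the separate, relaxed molecules of the two sides at ωB97M-V/def2-TZVP//B3LYP-D3(BJ)/def2-SVP in the gas phase. The blind forecast of -18.0 kcal/mol for the reaction energy in electronic energy between the separate, relaxed molecules of the two sides at ωB97M-V/def2-TZVP//B3LYP-D3(BJ)/def2-SVP in the gas phase was 12.4 kcal/mol too high.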